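`Br[C:2]([CH:6]=[CH2:5])=[CH2:7].O=C1CC[CH:9]=[C:4]1Br`

Two carbon-carbon bonds have to be made: C5-C4 forms and C7-C9 forms. No bond is broken outright. In the diene `Br[C:2]([CH:6]=[CH2:5])=[CH2:7]`, C5-C6 drops to a single bond and C2-C7 drops to a single bond, while C6-C2 rises to a double bond. In the bromocyclopentenone `O=C1CC[CH:9]=[C:4]1Br`, C4-C9 drops to a single bond. The product is `O=C1CC[C@@H:9]2[CH2:7][C:2](Br)=[CH:6][CH2:5][C@:4]12Br`, in which a new six-membered carbocycle shares C4 and C9 with the five-membered ketone ring, and C4 keeps its bromine.

What does the saddle point look like? The reacting atoms C5, C6, C2, C7, C9 and C4 form a ring of six atoms there, and the arrangement is endo. This structure, and the minima on both sides of it, were optimised at B3LYP-D3(BJ)/def2-SVP in the gas phase. The other levels are single points on these geometries.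

How is the height of this saddle point counted? Throughout, energies are given in electronic energy at B3LYP-D3(BJ)/def2-SVP in the gas phase, unless something else is named, and a barrier is counted from the separated molecules.

How does the number differ when the level is exchanged while the geometries stay as they are? One such exchange keeps everything except the dispersion correction. For that term the calculation finds that at B3LYP-D3(BJ)/def2-SVP, in electronic energy, the D3(BJ) dispersion term lowers the barrier, counted from the separated molecules, by 12.2 kcal/mol.

What does the change to the other hybrid with the triple-zeta basis do? On the same structures, going from B3LYP-D3(BJ)/def2-SVP to PBE0-D3(BJ)/def2-TZVP//B3LYP-D3(BJ)/def2-SVP, in electronic energy in the gas phase, raises the barrier, counted from the separated molecules, by 1.7 kcal/mol.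

With the shifts told, what are the barriers themselves? In full, on the geometries optimised at B3LYP-D3(BJ)/def2-SVP, the saddle point's and those of the minima on both sides, the barrier in electronic energy above the separated molecules in the gas phase comes to 11.5 kcal/mol at B3LYP-D3(BJ)/def2-SVP, 23.7 kcal/mol at B3LYP/def2-SVP and 13.1 kcal/mol at PBE0-D3(BJ)/def2-TZVP.

What of the energy set free once both new bonds are closed? The geometry's own level yields a reaction energy in electronic energy between the separate, relaxed molecules of the two sides at B3LYP-D3(BJ)/def2-SVP in the gas phase that comes to -45.2 kcal/mol. Leaving the dispersion term aside gives a reaction energy in electronic energy between the separate, relaxed molecules of the two sides at B3LYP/def2-SVP//B3LYP-D3(BJ)/def2-SVP in the gas phase that comes to -34.6 kcal/mol. The third level provides a reaction energy in electronic energy between the separate, relaxed molecules of the two sides at PBE0-D3(BJ)/def2-TZVP//B3LYP-D3(BJ)/def2-SVP in the gas phase that comes to -47.3 kcal/mol.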